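A: The step on the table: `[c:4]1([CH2:7]CCCC(=O)Nc2ccccc2)onc(C(=O)NN)c1.c12C(=O)[N:6]([O:9])C(c2cccc1)=O>>c1c(NC(=O)CCC[CH:7][c:4]2onc(c2)C(NN)=O)cccc1.C1(=O)[N:6]([OH:9])C(=O)c2c1cccc2`. The forecaster reasoned at once that the oxygen-centred radical would be electrophilic. The forecaster was shown the structures, the bonds that change, the method and what was asked, but no number. The drawing shows a hydrogen atom transfer to the phthalimide N-oxyl radical.

B: What would it make of C7?

A: It reasoned that C7 would be activated. It expected the radical left there to delocalise into the ring, much like a benzylic radical.

B: Would the ring give polar help as well?

A: The forecaster judged the ring electron-poor, and it expected less polar help to an electrophilic abstractor than an electron-rich arene would give.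

B: And the balance of the two bonds?

A: The forecaster thought the new oxygen-hydrogen bond would be fairly strong. It expected that bond to be close in strength to the activated carbon-hydrogen bond being broken. So it expected a nearly thermoneutral step with a transition state near the midpoint of the transfer.

B: Then the two distances to the moving hydrogen?

A: The forecaster pictured a near-symmetric structure. It expected C7-H7 to be longer than H7-O9 because an oxygen-hydrogen bond should be inherently shorter.

B: And the height of the barrier?

A: The forecaster reasoned from near-thermoneutral transfers by this oxyl radical, which it thought moderately activated. It argued that a purely electronic barrier would stand above an enthalpy barrier. It also reasoned that the partners in contact in the gas phase would lose part of their stabilisation at the geometry needed for transfer, and that this would raise the barrier further. It thought the transition state could keep some of those contacts.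

B: What does the calculation hold?

A: The zero is the partners' complex, in gas-phase electronic energy. A neural network potential named OrbMol v2 supplied both energies and geometries. The potential approximates ωB97M-V/def2-TZVPD. Electronic energies were corrected by a small network trained on related steps at the potential's target DFT level.

B: How high is the barrier?

A: The hydrogen transfer comes out with a 30.4 kcal/mol barrier. The blind guess of 15.0 kcal/mol for the barrier turned out 15.4 kcal/mol too low. A single arrangement and conformer of the partners was followed, and a lower one is not ruled out.

B: Which bonds beside the transfer carry lengths?

A: C4 is the ring carbon bonded to C7. Across the three structures the calculation shows C4-C7 of length 1.49 Å at the reactant end, C4-C7 at 1.46 Å in the transition state and C4-C7 at 1.39 Å at the product end. On the other partner, the same three structures show N6-O9 of length 1.25 Å at the reactant end, N6-O9 at 1.32 Å at the saddle and N6-O9 at 1.36 Å at the path's product end.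

B: And the carbon side of the moving hydrogen?

A: In the reactant the optimised structure has C7-H7 at 1.09 Å at the reactant end. The saddle point shows C7-H7 measuring 1.30 Å. The forecast of 1.30 Å for C7-H7 turned out right to the printed digit.

B: And the oxygen side?

A: In the product the computation shows H7-O9 of length 0.99 Å in the path's last minimum. The saddle point shows an H7-O9 length of 1.24 Å. The guess of 1.20 Å for H7-O9 was 0.04 Å too short. Zero-point energy is left out of the electronic energies, and a hydrogen moves in this step. A hydrogen bond that is not drawn joins the former H7 to a carbonyl oxygen (five bonds from C7) at the end.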